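What the forecaster could see was the structures, the bonds that change, the level, the medium and the question; it could see no number of the calculation. The step as drawn is `N#CC/[CH:1]=[CH:5]/[CH:2]=[CH:3]/COC[CH:6]=[CH2:9]>>N#CC[C@@H:1]1[CH2:9][C@H:6]2COC[C@@H:3]2[CH:2]=[CH:5]1`. The step drawn here, read from left to right, is an intramolecular Diels-Alder reaction. The reactant is one open chain. A cyanomethyl group stands on C1, and the conjugated diene runs from C1 through C5 and C2 to C3, with C5-C1 and C3-C2 drawn as its double bonds. C5 and C2, the inner diene carbons, bear only hydrogen. C3 carries a methylene group, and from there an ether oxygen and a second methylene group lead on to the vinyl group, whose double bond is C6-C9. C9 is its terminal carbon. Two bonds form: C3-C6 and C1-C9. C2-C5 rises to a double bond, while C3-C2, C5-C1 and C6-C9 each drop to a single bond. The product holds a six-membered carbon ring fused to a five-membered ring that contains the oxygen. At the transition state in question the ring fusion is trans.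

The forecaster reasoned that the vinyl group carried no activating substituent. It thought the cyano group too remote from C1 to perturb the diene strongly. The forecaster concluded that no strong polarisation would help the reaction. It inferred that the reaction would rely on the entropic advantage of the tether. Folding a flexible chain with an ether oxygen into a compact bicyclic arrangement should consume part of that advantage. A trans fusion would also have to twist the short tether at some cost. The forecaster judged that the barrier would lie near the top of the range for unactivated partners. For the lengths, the forecaster expected two unequal bonds. It reasoned that the tether would pull C6 close to C3. C3-C6 should be the shorter bond, since it would close the smaller ring. The forecaster expected C1-C9 to lag behind. The forecaster assumed that the diene would largely retain its conjugation. It concluded that the transition state would be central.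

The calculation locates a saddle point with a single imaginary frequency of 451i cm-1, and the path runs in one stage. C3-C6 makes up 49% of the stretching of the two forming bonds in the imaginary mode, and C1-C9 makes up 51% of the stretching of the two forming bonds in the imaginary mode. For the energies, unless something else is named, an energy here is a free energy (low modes after Grimme, 1 atm) at ωB97M-V/def2-TZVP on geometries from B3LYP-D3(BJ)/def2-SVP in the gas phase and a barrier is counted from the reactant at its lowest located minimum. The calculation gives a barrier of 29.7 kcal/mol above the reactant at its lowest located minimum, in free energy (low modes after Grimme, 1 atm) at ωB97M-V/def2-TZVP//B3LYP-D3(BJ)/def2-SVP in the gas phase. The blind forecast of 28.5 kcal/mol for the barrier in free energy (low modes after Grimme, 1 atm) above the reactant at its lowest located minimum at ωB97M-V/def2-TZVP//B3LYP-D3(BJ)/def2-SVP in the gas phase proved 1.2 kcal/mol too low, which counts as a hit. Past the saddle point the profile ends with a reaction energy of -29.9 kcal/mol between the reactant and the product, each at its lowest located minimum, in free energy (low modes after Grimme, 1 atm) at ωB97M-V/def2-TZVP//B3LYP-D3(BJ)/def2-SVP in the gas phase.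

The geometry of the saddle point comes next. The optimised structure has C3-C6 at 2.17 Å at the transition state; the forecast of 2.15 Å for C3-C6 proved 0.02 Å too short, which counts as a hit. Across the other reacting pair stands C1-C9 at 2.32 Å; the forecast of 2.35 Å for C1-C9 proved 0.03 Å too long, which counts as a hit. C3-C6 at the transition state, 2.17 Å, is shorter than C1-C9, 2.32 Å. The finished rings carry C3-C6 at 1.53 Å at the product end of the path and C1-C9 at 1.55 Å.

The bond orders complete the picture of the saddle point. The bond orders are of Wiberg's kind, in the IAO basis and the charges are IAO charges, at B3LYP-D3(BJ)/def2-SVP. The two forming bonds show a C3-C6 bond order of 0.35 at the transition state and a C1-C9 bond order of 0.34. Within the diene the calculation has a C2-C5 bond order of 1.38, a C3-C2 bond order of 1.47 and a C5-C1 bond order of 1.50. The vinyl unit stands at a C6-C9 bond order of 1.53. C3-C6 has covered 36% of the way to its product bond order, and C1-C9 has covered 35% of the way to its product bond order. At the transition state, C3-C6 and C1-C9 are about equally far along. On average the two forming bonds stand at 35% of their change in bond order at the transition state. On where the transition state stands along the path, the blind forecast that the transition state would be central does not hold: this is an early transition state.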